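The 2-pyridyl member: `O=[C:2]([N:8]=[N+:5]=[N-:3])[C:7]1(c2ccccn2)CCC1>>[N:3]#[N:5].O=[C:2]=[N:8][C:7]1(c2ccccn2)CCC1`. The oxazol-2-yl member: `O=[C:2]([N:8]=[N+:5]=[N-:3])[C:7]1(c2ncco2)CCC1>>[N:3]#[N:5].O=[C:2]=[N:8][C:7]1(c2ncco2)CCC1`. One class holds both reactions shown: taken from left to right as drawn, either one is a Curtius rearrangement.

A single group separates the two structures: a 2-pyridyl group in the 2-pyridyl member, an oxazol-2-yl group in the oxazol-2-yl member. The pyridine ring has six ring atoms, one of them nitrogen; the oxazole ring has five, one nitrogen and one oxygen. In both rings, the carbon that joins the ring to the rest of the molecule stands next to the ring nitrogen; in the oxazole ring, that carbon also stands next to the ring oxygen.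

On the left-hand side of each reaction stands one molecule, an acyl azide: C7, a ring carbon of the cyclobutane, carries the carbonyl carbon C2, and C2 carries the azide chain N8, N5, N3. On the right-hand side stand two molecules: dinitrogen, made up of N3 and N5, and an isocyanate, in which the carbonyl oxygen, C2 and N8 form a chain on C7. The right-hand side has a new bond, C7-N8. C7-C2 and N8-N5 are gone. C2-N8, single on the left-hand side, rises to a double bond, and N5-N3, double on the left-hand side, rises to a triple bond. On both sides the changed group sits on C7, an atom with one bond lost and one bond formed.

Only the level changes; the reaction energies stay electronic and in the gas phase; structures are not part of the comparison: reactants and products are those optimised at B3LYP-D3(BJ)/def2-SVP for both levels; lower means more negative or less positive, and a lower member is named only where the two differ by more than 1.0 kcal/mol; a reaction energy is, for both members, the difference between the separate, relaxed molecules of the two sides, left-hand side subtracted from right-hand side. The 2-pyridyl member has a reaction energy of -46.3 kcal/mol at B3LYP-D3(BJ)/def2-SVP, the oxazol-2-yl member one of -44.5 kcal/mol; the two differ by 1.8 kcal/mol, with the 2-pyridyl member the lower. For the reaction energy at ωB97M-V/def2-TZVP the calculation returns -55.5 kcal/mol for the 2-pyridyl member and -54.0 kcal/mol for the oxazol-2-yl member, so that the 2-pyridyl member lies 1.5 kcal/mol lower. Subtracting the 2-pyridyl member's reaction energy from the oxazol-2-yl member's gives the energy of a formal exchange: the oxazol-2-yl member's reaction forwards, the 2-pyridyl member's backwards. Between B3LYP-D3(BJ)/def2-SVP and ωB97M-V/def2-TZVP the shifts in reaction energy are -9.2 kcal/mol for the 2-pyridyl member, -9.5 kcal/mol for the oxazol-2-yl member: the difference goes from +1.8 kcal/mol to +1.5 kcal/mol, a change of 0.3 kcal/mol. From 203 reactions of this class 297 pairs were formed and counted: the median shift of a reaction energy is 9.1 kcal/mol in size, the median change of a difference 0.2 kcal/mol; eight in ten differences change by 0.5 kcal/mol or less; of 148 pairs with a lower member at B3LYP-D3(BJ)/def2-SVP, that member is still the lower at ωB97M-V/def2-TZVP in 135, the other one in none, and the call is too close in 13; this pair was itself counted for the class. Looking ahead to the next pair of this class, carry the difference at B3LYP-D3(BJ)/def2-SVP over unchanged; eight times out of ten the difference at ωB97M-V/def2-TZVP lies within 0.5 kcal/mol of that; in 135 of the 148 ranked pairs the lower member stays the same; one reaction energy alone shifts by 9.1 kcal/mol in the median, at least double the 0.2 kcal/mol of a difference; what is measured is the change of level, not the error of either level. This pair's own difference changes by 0.3 kcal/mol between the two settings, within the rule's 0.5 kcal/mol; at B3LYP-D3(BJ)/def2-SVP as at ωB97M-V/def2-TZVP, the lower reaction energy belongs to the 2-pyridyl member.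

How often such an estimate holds was counted on some computed cases of the class; for further cases it may hold less often.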